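`Cl[c:2]1o[cH:3][cH:6][cH:8]1.C/[CH:1]=[CH:9]/C#N`

I start with the ring. Six atoms carry the change: C2, C8, C6 and C3 from the furan, C1 and C9 from the alkene. I write the furan with its labels, `Cl[c:2]1o[cH:3][cH:6][cH:8]1`. C2 bears the chlorine. C3 is the other carbon next to the ring oxygen and bears a hydrogen. The alkene is `C/[CH:1]=[CH:9]/C#N`. C1 bears the methyl group. C9 bears the cyano group.

Now the fork. The ends of the furan's four-carbon chain are unlike, and the ends of the alkene are unlike. That gives two ways to pair them. In the ortho pairing C2-C9 forms and C3-C1 forms. In the meta pairing C2-C1 forms and C3-C9 forms. Each pairing comes in an endo and an exo shape. Four paths, then. The rest is common to all four as drawn. C8-C6 rises to a double bond. C2-C8 drops to a single bond, C6-C3 drops to a single bond, and the alkene bond between C1 and C9 drops to a single bond. One example in full, the exo ortho one: `Cl[c:2]1o[cH:3][cH:6][cH:8]1.C/[CH:1]=[CH:9]/C#N>>C[C@@H:1]1[C@H:3]2O[C@:2](Cl)([CH:8]=[CH:6]2)[C@H:9]1C#N`.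

My questions. How long are the two new bonds at each transition state? How high is each barrier? How far apart do the four barriers lie?

I take exo ortho to begin with. In its optimised saddle point, C3-C1 at the transition state of the exo ortho path, 1.94 Å, is shorter than C2-C9, 2.38 Å. A word on how far a bond has come needs its terms: the charges are IAO charges and the bond orders are of Wiberg's kind, in the IAO basis, at B3LYP-D3(BJ)/def2-SVP. With that said, at the transition state of the exo ortho path, C3-C1 is further along than C2-C9. What do the alkene carbons carry there? I find a charge of -0.24 e on C9 at the transition state of the exo ortho path and a charge of -0.10 e on C1.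

Next, endo meta. Here the pairing is switched, and C2-C1 at the transition state of the endo meta path, 2.09 Å, is shorter than C3-C9, 2.19 Å.

Next, exo meta. Same pairing, other shape. In this structure, C3-C9 at the transition state of the exo meta path, 2.25 Å, is longer than C2-C1, 2.01 Å.

Then endo ortho. Back to the pairing I began with, and C2-C9 at the transition state of the endo ortho path, 2.27 Å, is longer than C3-C1, 2.00 Å. Its alkene carbons show a charge of -0.23 e on C9 at the transition state of the endo ortho path and a charge of -0.10 e on C1.

Where along the way does each saddle point stand? By the computed structures, the transition state is central in all four paths.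

Geometry done. Now energies, and I fix the convention once: barriers are counted from the separated molecules; unless something else is named they are given in electronic energy, in the gas phase, at ωB97M-V/def2-TZVP//B3LYP-D3(BJ)/def2-SVP.

Exo ortho has a 22.2 kcal/mol barrier in electronic energy above the separated molecules at ωB97M-V/def2-TZVP//B3LYP-D3(BJ)/def2-SVP in the gas phase on the exo ortho path.

Endo meta comes to a 21.4 kcal/mol barrier in electronic energy above the separated molecules at ωB97M-V/def2-TZVP//B3LYP-D3(BJ)/def2-SVP in the gas phase on the endo meta path.

Exo meta shows a 20.8 kcal/mol barrier in electronic energy above the separated molecules at ωB97M-V/def2-TZVP//B3LYP-D3(BJ)/def2-SVP in the gas phase on the exo meta path.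

Endo ortho has a 20.6 kcal/mol barrier in electronic energy above the separated molecules at ωB97M-V/def2-TZVP//B3LYP-D3(BJ)/def2-SVP in the gas phase on the endo ortho path.

How wide is the spread? The four values span a range of 1.6 kcal/mol between the lowest and the highest value of the barrier in electronic energy above the separated molecules at ωB97M-V/def2-TZVP//B3LYP-D3(BJ)/def2-SVP in the gas phase in the series.

I keep the pairing fixed and change only the shape: from the endo ortho path to the exo ortho path the barrier in electronic energy above the separated molecules at ωB97M-V/def2-TZVP//B3LYP-D3(BJ)/def2-SVP in the gas phase goes up by 1.6 kcal/mol, from 20.6 kcal/mol to 22.2 kcal/mol.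

I keep the endo shape and change the pairing: the barrier in electronic energy above the separated molecules at ωB97M-V/def2-TZVP//B3LYP-D3(BJ)/def2-SVP in the gas phase of the endo meta path and that of the endo ortho path lie 0.8 kcal/mol apart, which counts as about the same.

What about the product side? The four adducts differ in where the methyl and cyano groups stand and in configuration. The calculation orders them: in rising order of the reaction energy in electronic energy between the separate, relaxed molecules of the two sides at ωB97M-V/def2-TZVP//B3LYP-D3(BJ)/def2-SVP in the gas phase: the endo meta path, -15.7 kcal/mol, and the endo ortho path, -15.3 kcal/mol, and the exo meta path, -15.1 kcal/mol, about the same; the exo ortho path, -13.3 kcal/mol.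

One pair is left to set side by side, endo ortho against exo meta. Both pairing and shape differ between them. For these two, the barrier in electronic energy above the separated molecules at ωB97M-V/def2-TZVP//B3LYP-D3(BJ)/def2-SVP in the gas phase of the exo meta path and that of the endo ortho path lie 0.2 kcal/mol apart, which counts as about the same.

On the verdict, the endo ortho path and the exo meta path lie too close to name a winner.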